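Drawn with labels, the step is `CCC(=O)C[N+:1]([B-:8](F)(F)[CH2:5][CH:2]=[CH2:4])=[CH2:7]>>CCC(=O)C[N:1]([B:8](F)F)[CH2:7][CH2:4][CH:2]=[CH2:5]`. On the left, N1 is drawn positive and holds three groups: the methylene end C7 through a double bond, the boron B8, and a methylene joined to the carbonyl of an ethyl ketone. B8 is drawn negative and carries two fluorines and the allyl chain C5, C2, C4, whose double bond joins C2 and C4. As drawn, from left to right, this step is a transfer of the allyl group from boron to the imine carbon within the adduct of an allylborane with an imine, over a ring of six, giving an aminoborane.

Which bonds have to change? C4-C7 forms and C5-B8 breaks. C2-C5 rises to a double bond, while C4-C2 and N1-C7 each drop to a single bond.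

How many stages does the path have? The path has a single stage, and at its saddle point the six reacting atoms form a chair.

How long are the forming and breaking bonds at that point? The optimised structure has C4-C7 at 2.11 Å and C5-B8 at 1.79 Å at the transition state. The two ends of the path supply the reference, with a C4-C7 distance of 1.54 Å at the product end of the path and a C5-B8 distance of 1.64 Å at the reactant end of the path.

Lengths are one measure and bond orders another: charges are IAO charges and bond orders are Wiberg bond orders in the IAO basis, at B3LYP-D3(BJ)/def2-SVP. On that scale, how far has each bond come? The saddle point carries a C4-C7 bond order of 0.43 at the transition state and a C5-B8 bond order of 0.61. C4-C7 has covered 40% of the way to its product bond order, and C5-B8 has covered 27% of the way to its product bond order.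

What of the bonds drawn as single on one side and double on the other? In the same structure they show a C2-C5 bond order of 1.29, a C4-C2 bond order of 1.49 and an N1-C7 bond order of 1.41.

Where between reactant and product does this structure lie? On average the two forming and breaking bonds stand at 34% of their change in bond order. The transition state is early.

How high is the climb to this saddle point? Unless something else is named, barriers are counted from the minimum at the reactant end of the path and given in free energy (low modes after Grimme, 1 M), in the gas phase, at ωB97M-V/def2-TZVP//B3LYP-D3(BJ)/def2-SVP. The calculation gives a barrier of 8.1 kcal/mol at ωB97M-V/def2-TZVP//B3LYP-D3(BJ)/def2-SVP in the gas phase, in free energy (low modes after Grimme, 1 M), above the minimum at the reactant end of the path.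

And where does the step end? Past the saddle point comes a reaction energy of -25.1 kcal/mol at ωB97M-V/def2-TZVP//B3LYP-D3(BJ)/def2-SVP in the gas phase, in free energy (low modes after Grimme, 1 M), between the minima at the two ends of the path.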